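The first reactant, `Fc1cccc(-c2cccc[n:6]2)c1`, is a pyridine: a six-membered ring with one nitrogen. That ring carries a fluorophenyl group on a carbon next to the nitrogen, and the fluorine stands meta to the bond between the two rings. N6 is the ring nitrogen; one of its two carbon neighbours bears the fluorophenyl group and the other bears a hydrogen. The second reactant, `[CH2:3]1[O:7][O:8]1`, is a three-membered ring of one methylene carbon and two oxygens. In it C3 is the methylene carbon, and O7 and O8 are bonded to C3 and to each other. The step is drawn as `Fc1cccc(-c2cccc[n:6]2)c1.[CH2:3]1[O:7][O:8]1>>Fc1cccc(-c2cccc[n+:6]2[O-:7])c1.[CH2:3]=[O:8]`. The step drawn here, read from left to right, is an oxidation of a pyridine at nitrogen to its N-oxide by a dioxirane. Three bonds are marked in the drawing, and all three meet at O7: N6-O7 forms, O7-O8 breaks and O7-C3 breaks. C3 and O8 stay joined, and O8-C3 rises to a double bond in the same step. On the product side N6 bears a formal positive charge and O7 a formal negative charge. The fluorophenyl group stays on its ring carbon, and none of its bonds is marked.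

The setting, unless another is named: electronic energy, B3LYP-D3(BJ)/def2-SVP, the gas phase, with a barrier measured from the complex of the two partners. The bond orders are of Wiberg's kind, in the IAO basis and the charges are IAO charges. Along the path, three distances at O7 are the ones to watch: to N6, to O8 and to C3. Once 3% of the stretch of the path in which the bonds change lies behind, the electronic energy at B3LYP-D3(BJ)/def2-SVP in the gas phase has come to 7.4 kcal/mol above the complex of the two partners; N6-O7 measures 2.20 Å (bond order 0.10), O7-O8 measures 1.57 Å (0.86), O7-C3 measures 1.37 Å (0.96).

Where does the transition state lie on this stretch? The transition state lies at 40% of the stretch of the path in which the bonds change. How high is the barrier at that point? The calculation finds a 16.5 kcal/mol barrier above the complex of the two partners, in electronic energy at B3LYP-D3(BJ)/def2-SVP in the gas phase. Beside it stands a 25.7 kcal/mol barrier above the complex of the two partners, in electronic energy at ωB97M-V/def2-TZVP//B3LYP-D3(BJ)/def2-SVP in the gas phase. How far have the bond changes come there? Judged by how far the bond changes have come at the transition state, 38% on average (under 40% early, over 60% late), the transition state is early; the per cent of the stretch says where it lies on the way, which is another measure. Which of the bonds at O7 has come furthest at the transition state? O7-O8 is further along than N6-O7 at the transition state, and at the transition state, N6-O7 is further along than O7-C3.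

Do O7-O8 and O7-C3 change together or one after the other? Along the path O7-C3 lags behind O7-O8. For each of the three bonds, the midpoint of its change has its own place on the stretch. N6-O7 reaches half of its change at 45% of the stretch of the path in which the bonds change, O7-O8 reaches half of its change at 36% of that stretch, and O7-C3 reaches half of its change at 60% of that stretch. The path runs in one stage.

The next place to look is again O7, now with N6, O8 and C3 around it. Once 76% of the stretch of the path in which the bonds change lies behind, the electronic energy at B3LYP-D3(BJ)/def2-SVP in the gas phase has come to 15.2 kcal/mol below the complex of the two partners; N6-O7 measures 1.31 Å (bond order 1.17), O7-O8 measures 2.37 Å (0.08), O7-C3 measures 1.88 Å (0.25). The path goes on beyond the point at 76% of that stretch: the energy there is still 17.0 kcal/mol above the minimum at the product end of the path. Overall the calculation gives a reaction energy of -32.2 kcal/mol between the minima at the two ends of the path, in electronic energy at B3LYP-D3(BJ)/def2-SVP in the gas phase.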